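`c1[c:2]([O:7]C)[c:8](-[c:10]2[c:3](cc3c(c(ccc3N(CC)CC)C#N)[n:9]2)[CH3:6])[c:4](cc1COC)[O:1][CH3:5]`

Watch the bond C8-C10, which joins a benzene ring to a quinoline: `c1[c:2]([O:7]C)[c:8](-[c:10]2[c:3](cc3c(c(ccc3N(CC)CC)C#N)[n:9]2)[CH3:6])[c:4](cc1COC)[O:1][CH3:5]`. What kind of motion is this? What happens here is a biaryl-type turn through the plane. Next to the axis, C3 bears a methyl group, N9 is bare, C4 bears a methoxy group and C2 bears a methoxy group. In the flat form C4 lines up with N9, and C2 with C3.

The forecaster, given only the drawing and the motion, reasoned first about the start. The oxygen-bearing flanks and the methyl group were thought to hold the rings close to right angles, with too little gained from conjugation to resist, and the bare nitrogen side was allowed a small tilt. In the flat form the hard contact was taken to be O7 against the methyl on C3, although the methoxy group could turn its own methyl away and let only the smaller oxygen pass. On the other edge, O1 meeting N9 was judged to bring little clash but some electrostatic repulsion between lone pairs. The forecaster also counted on the central bond stretching and on both rings bending and splaying their substituents to relieve part of the strain. The remote diethylamino, cyano and methoxymethyl groups were dismissed as barely relevant. Together these contacts pointed to a moderate barrier, with the passage of methyl and oxygen as the main contributor.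

Now to the calculation. What did the work? The neural network potential OrbMol v2 produced both geometries and energies. How far do the rings turn? At the transition state the twist of one ring against the other comes to 8°; it is about 75° at the start and about 70° at the end. For the twist at the start the guess was 83°, about 8° too wide. Which contacts tighten on the way through? On the edge where C4 faces N9, the closest contact at the transition state is O1···N9 at 2.46 Å. Where C2 passes C3, O7···H6 closes to 2.27 Å in the transition state. Does the methoxy group on C4 join in? A turn about C4-O1 comes with the motion. What gives way in the framework? At the saddle point C8-C10 reads 1.51 Å; it is 1.49 Å at the start and 1.49 Å at the end. At the start the angle C8-C10-N9 is 116°, at the transition state 111°, at the end 116°.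

What does all this cost you? The scale is gas-phase electronic energy, from the first minimum. The whole passage takes a 24.0 kcal/mol barrier. The barrier rests on one initial conformer. The forecast of 16.0 kcal/mol for the barrier came out 8.0 kcal/mol too low. A turn in the opposite sense is equivalent in the drawing, as one ring is symmetric about the axis, and was not computed. How do the two ends compare? The end minus the start comes to 0.6 kcal/mol, and the two count as level. The potential stands in for ωB97M-V with def2-TZVPD.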